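What sits on and next to the reacting atoms? In `C[C:9]#[N+:6][CH-:4]/[C:1](C)=[N:7]/C(F)F>>C[c:9]1[n:6][cH:4][c:1](C)[n:7]1C(F)F`, a methyl group stands on C9, another methyl group stands on C1, and a difluoromethyl group stands on N7, while C4 bears a single hydrogen.

The step drawn here, read from left to right, is a ring closure of a C-imidoyl nitrile ylide to an imidazole.

How are these atoms linked in the reactant? They form an open chain of five atoms: C9, N6, C4, C1, N7. C9 is joined to N6 by a triple bond. N6 carries the formal positive charge and C4, its neighbour, the formal negative charge, so the molecule is neutral overall. C4 is joined to C1 by a single bond, and C1 is joined to N7 by a double bond. C9 and N7 are the two ends of the chain.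

Which bond is new? C9-N7 forms. It joins the two ends of the chain, so a ring closes. This is the only bond that forms, and no bond breaks. No atom enters or leaves, so reactant and product are isomers.

What becomes of the bonds already there? Take the product in one drawing with alternating single and double bonds. C4-C1 rises to a double bond. C1-N7 drops to a single bond. C9-N6 is a triple bond in the reactant and a double bond in this drawing.

What does the product hold that the reactant lacks? It has a five-membered ring with two nitrogens, and it carries no formal charges. N7 is now bonded to three carbons: C9, C1 and the carbon of the difluoromethyl group.

Counted from the reactant at its lowest located minimum; in this class one molecule passes through the saddle point; all at B3LYP-D3(BJ)/def2-SVP, geometries and harmonic frequencies too, as an ideal gas at 298.15 K and 1 atm.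

A Gibbs free energy of activation adds to the electronic barrier the changes in zero-point energy, thermal enthalpy and, times minus the temperature, entropy.

In electronic energy 1.3 kcal/mol, in free energy 2.3 kcal/mol: this reaction's correction comes to +1.0 kcal/mol.

The entropy term alone comes to +1.6 kcal/mol: a single molecule keeps its translation and nearly all its rotation on the way to the saddle point.

43 reactions counted for the class: a median correction of +0.7 kcal/mol, four in five between +0.2 kcal/mol and +1.1 kcal/mol; here it lies inside that range.

Adding 0.7 kcal/mol to the electronic barrier of each of these reactions gave the one in free energy to within 0.5 kcal/mol in at least four cases in five: the margin to keep.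

This reaction's own sum, 2.0 kcal/mol, misses the computed 2.3 kcal/mol by 0.3 kcal/mol: inside the margin.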